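Which bonds change in this step, and how high is its barrier? Let us take it from the drawing, where the groups on the reacting atoms can be read off: `CC(C)(c1ccc(Br)cc1)[S@H+:5][SiH2-:1]>>CC(C)(c1ccc(Br)cc1)[S:5][SiH3:1]`. The step drawn here, read from left to right, is a shift of a hydrogen from sulfur to silicon in the Lewis adduct of a silylene with a single thiol molecule, the second half of the insertion into the S-H bond, computed in the gas phase. In the reactant, S5 and Si1 are directly bonded, S5 with a formal positive charge and Si1 with a formal negative charge, and the molecule as a whole is neutral. S5 has three neighbours: Si1, the hydrogen H5 and a tertiary carbon. That carbon holds two methyl groups and a benzene ring, and the ring has a bromine atom para to the point of attachment. Si1 has S5 and two hydrogens of its own as neighbours. Two drawn bonds change, and H5 belongs to both of them: S5-H5 breaks and Si1-H5 forms. S5 and Si1 are neighbours, so H5 passes across a single link. New in the product, `CC(C)([S:5][SiH3:1])c1ccc(Br)cc1`, is the Si1-H5 bond: Si1 now bears three hydrogens and S5, S5 has two neighbours, Si1 and the tertiary carbon, and neither atom carries a formal charge. The two barriers told here count from the reactant at its lowest located minimum; in this class one molecule passes through the saddle point; all at B3LYP-D3(BJ)/def2-SVP, geometries and harmonic frequencies too, as an ideal gas at 298.15 K and 1 atm. To the electronic barrier are added the changes in zero-point energy and thermal enthalpy and the entropy term, which is minus the temperature times the change in entropy. In free energy the barrier of this step reads 15.7 kcal/mol, in electronic energy 17.7 kcal/mol: they differ by the correction, -2.0 kcal/mol. Over 141 counted steps of the class: a median correction of -2.2 kcal/mol, -2.8 kcal/mol to -1.7 kcal/mol for four in five; this step's correction lies inside that range. With 2.2 kcal/mol taken off, the electronic barrier met the barrier in free energy within 0.6 kcal/mol in at least four of five counted steps; the same serves for a further step of the class. Checked on this step itself: 15.5 kcal/mol from the rule, 15.7 kcal/mol from the calculation, a distance of 0.2 kcal/mol, inside the margin.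

How often such an estimate holds was counted on some computed cases of the class; for further cases it may hold less often.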